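`N[CH:6]([C:9](=O)O)/[CH:7]=[CH:3]\[CH3:2]`

In the starting molecule, C6 bears an amino group, one hydrogen and the carboxylic acid group through C9. C6 is joined to C7, one end of the C7-C3 double bond, and C3 carries C2, a methyl carbon with H2 among its three hydrogens. The whole reaction as drawn is `N[CH:6]([C:9](=O)O)/[CH:7]=[CH:3]\[CH3:2]>>N/[CH:6]=[CH:7]/[CH:3]=[CH2:2].O=[CH:9]O`. What changes in this step is this: a carbon-hydrogen bond forms, a carbon-carbon bond breaks, a carbon-hydrogen bond breaks, two carbon-carbon single bonds become double bonds and a carbon-carbon double bond becomes a single bond; the class of this step holds steps that start from one molecule, taken from two public data sets and computed anew, that share one pattern of such changes with it. Of a structure only the changing bonds, and which of them have an atom in common, decide on membership; 9 non-hydrogen atoms is the largest member's size.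

The reactant is a single molecule, an amino acid with an alkene in its side chain. Two molecules stand on the right: a four-carbon diene with the amino group at one end, and formic acid. The C2-H2 bond breaks and the C9-H2 bond forms, which moves H2 from the methyl carbon to the carbon of the acid group. The C6-C9 bond breaks, and the acid group parts from C6. C2-C3 rises to a double bond, C6-C7 rises to a double bond, and C7-C3 drops to a single bond. At the saddle point, C9, C6, C7, C3, C2 and H2 form a ring of six atoms. In the diene, C6 bears the amino group and one hydrogen, and C2 is a methylene end. C9 bears the former H2, a doubly bonded oxygen and a hydroxyl group.

One level throughout, B3LYP-D3(BJ)/def2-SVP, gas phase, geometries and harmonic frequencies included; in this class one molecule passes through the saddle point; each barrier is taken from the minimum at the reactant end of the path. A barrier with zero-point energy is the electronic barrier plus the change in the energy that vibrations retain at absolute zero. This step has an electronic barrier of 52.3 kcal/mol; with zero-point energy it stands at 48.1 kcal/mol: a correction of -4.2 kcal/mol. 30 steps of the class are counted: their median correction is -4.6 kcal/mol, and four of five run from -5.7 kcal/mol to -3.9 kcal/mol; this step's correction lies inside that range. A margin of 1.1 kcal/mol around the electronic barrier less 4.6 kcal/mol took in at least four in five of these steps: keep it for a further step. What the median correction gives here, 47.7 kcal/mol, misses the computed 48.1 kcal/mol by 0.4 kcal/mol: inside the margin. B3LYP-D3(BJ)/def2-SVP puts this step's electronic barrier too low: on the same geometries ωB97M-V/def2-TZVP gives 59.9 kcal/mol.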